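The bonds to be made and broken stand in `[H]/N=C\[C:9](=[CH:7]\N)[CH3:4].O[CH:6]=[CH2:5]>>[H]/N=C\[C:9]([CH:7](N)[CH:6](O)[CH3:5])=[CH2:4]`: C5-H4 forms, C7-C6 forms, and C4-H4 breaks. The steps of one class all share one pattern of changing bonds between the same elements; in this step a carbon-carbon bond forms, a carbon-hydrogen bond forms, a carbon-hydrogen bond breaks, a carbon-carbon single bond becomes a double bond and two carbon-carbon double bonds become single bonds; the members are steps that start from two molecules, taken from a public data set and computed anew. The sorting looks at the changing bonds and at which of them share an atom, at nothing beyond in the molecules; the members hold up to 10 non-hydrogen atoms. In the imine reactant, C9 has three neighbours: the methyl carbon C4, whose three hydrogens include H4; the carbon of an imine group with a hydrogen on its nitrogen; and C7, joined to C9 by a double bond. C7 carries an amino group and one hydrogen. The other reactant is ethenol: C6 carries the hydroxyl group and one hydrogen, and C5 is the methylene end of its double bond. C9-C4 rises to a double bond, while C7-C9 and C6-C5 each drop to a single bond. At the saddle point the reacting atoms H4, C4, C9, C7, C6 and C5 form a ring of six atoms. In the product, C7 bears the amino group, one hydrogen, C9 and C6; C6 bears the hydroxyl group, one hydrogen, C7 and the new methyl carbon C5; and C4 is a methylene end on C9. On geometries from B3LYP-D3(BJ)/def2-SVP throughout: electronic energies in the gas phase, with barriers from the separated molecules. At B3LYP-D3(BJ)/def2-SVP this step's barrier is 36.0 kcal/mol, at ωB97M-V/def2-TZVP 45.1 kcal/mol: a move by +9.1 kcal/mol. For that change the class's median is +8.4 kcal/mol over 41 steps computed alike; eight of ten lie between +7.5 kcal/mol and +10.1 kcal/mol; this step lies inside that span. Take the barrier at B3LYP-D3(BJ)/def2-SVP of a next step computed alike and add the median of its class; the barrier at ωB97M-V/def2-TZVP should lie within 1.7 kcal/mol of that: it held in eight of ten or more of these steps. With nothing added this step's barriers at B3LYP-D3(BJ)/def2-SVP and at ωB97M-V/def2-TZVP lie 9.1 kcal/mol apart; adding the median gives 44.4 kcal/mol and leaves 0.7 kcal/mol: within the allowance. This step is one of the 41 steps counted.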